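A: The forecaster's first thought on seeing `C[C:4](=[CH2:7])[O:3][CH2:1]/[CH:9]=[CH:8]/c1ccncc1` and `C[C:4]([CH2:7][C@@H:8](c1ccncc1)[CH:9]=[CH2:1])=[O:3]` was that a ring of six reacting atoms should carry the whole change in a single pericyclic event. The bonds themselves can be read off the drawing. O3-C1 breaks and C7-C8 forms. C4-O3 rises to a double bond, so the oxygen ends in a methyl ketone. The shape asked about is the boat.

B: What did it make of the substituents?

A: The forecaster reasoned that the methyl group on C4 would give a ketone whose formation pulls the reaction along. It thought that this pull should bring the barrier down somewhat. The pyridyl ring stands on C8, the carbon that receives the new bond. The forecaster argued that this ring could steady radical or anionic character on C8 as the allyl part comes away from oxygen. From that it expected the breaking to run somewhat ahead of the forming, with a long forming distance and a moderately stretched breaking one.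

B: And the boat?

A: The forecaster judged that eclipsing across the ring and poorer overlap than in a chair should cost several units of energy. It also mistakenly pictured the pyridyl ring in a pseudo-axial place, which it thought would add to the cost, though the E alkene holds that ring pseudo-equatorial even in the boat. As for position, the forecaster reasoned that both changes would be under way and neither complete, so it guessed a central transition state.

B: Then the geometry. How long is the forming bond at the saddle point?

A: The optimised structure has a C7-C8 distance of 2.44 Å at the transition state, against a C7-C8 distance of 1.56 Å at the product end of the path. On that length, the blind forecast of 2.35 Å for C7-C8 at the transition state came out 0.09 Å too short, which counts as a hit.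

B: The carbon-oxygen bond next.

A: It begins with an O3-C1 distance of 1.42 Å at the reactant end of the path, and the saddle point shows an O3-C1 distance of 2.00 Å at the transition state. The forecast of 1.95 Å for O3-C1 came out 0.05 Å too short, which counts as a hit.

B: Lengths are one yardstick. How far have the bonds come in bond order?

A: A word on the yardstick: the charges are IAO charges and the bond orders are of Wiberg's kind, in the IAO basis, at B3LYP-D3(BJ)/def2-SVP. The calculation finds a C7-C8 bond order of 0.27 at the transition state and an O3-C1 bond order of 0.37. In terms of progress, C7-C8 stands at 28% of its change in bond order, and O3-C1 stands at 62% of its change in bond order.

B: What of the four bonds that only shift their order?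

A: Around the ring stand a C4-O3 bond order of 1.39, a C1-C9 bond order of 1.44 and a C7-C4 bond order of 1.47. The remaining one shows a C9-C8 bond order of 1.45.

B: Does the oxygen take up charge on the way?

A: The reactant has O3 with a charge of -0.34 e at the reactant end of the path, and the saddle point has O3 with a charge of -0.44 e at the transition state.

B: Where, then, does the saddle point lie along the path?

A: On average the two forming and breaking bonds stand at 45% of their change in bond order. Regarding its place, the blind forecast that the transition state would be central holds: the transition state is central.

B: That leaves the energies. By which convention?

A: Here what follows is free energy (low modes after Grimme, 1 atm) at ωB97M-V/def2-TZVP on geometries from B3LYP-D3(BJ)/def2-SVP in the gas phase wherever nothing else is named, with each barrier counted from the minimum at the reactant end of the path. Between the two ends the calculation gives a -15.1 kcal/mol reaction energy in free energy (low modes after Grimme, 1 atm) between the minima at the two ends of the path at ωB97M-V/def2-TZVP//B3LYP-D3(BJ)/def2-SVP in the gas phase.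

B: And the height of the boat?

A: The climb is a barrier in free energy (low modes after Grimme, 1 atm) above the minimum at the reactant end of the path at ωB97M-V/def2-TZVP//B3LYP-D3(BJ)/def2-SVP in the gas phase that comes to 34.2 kcal/mol. For this quantity, the blind forecast of 33.0 kcal/mol for the barrier in free energy (low modes after Grimme, 1 atm) above the minimum at the reactant end of the path at ωB97M-V/def2-TZVP//B3LYP-D3(BJ)/def2-SVP in the gas phase came out 1.2 kcal/mol too low, which counts as a hit.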